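The bonds to be made and broken stand between the labelled atoms of `C[N:4]=[N+:6]=[N-:5].Clc1ccc(C[C:1]#[CH:8])cc1>>C[n:4]1[n:6][n:5][cH:8][c:1]1Cc1ccc(Cl)cc1`. The step drawn here, read from left to right, is a 1,3-dipolar cycloaddition of an azide to an alkyne. Two new bonds are required, N4-C1 and N5-C8, and no bonded pair of atoms on the left loses its connection. The azide partner is methyl azide, a chain of three nitrogen atoms in which N4 carries the methyl group, N6 stands in the middle with a formal positive charge, and N5 is the end atom with a formal negative charge and no further substituent. The other partner is a terminal alkyne: C8 carries one hydrogen, and C1 carries a methylene group that links it to a benzene ring with a chlorine atom para to that methylene. The product is a neutral triazole, a five-membered ring of three nitrogen atoms and two carbon atoms. Its methyl and chlorophenylmethyl substituents stand on the neighbouring ring atoms N4 and C1, and the hydrogen stands on C8. N4-N6 and N6-N5, the two double bonds of the azide chain as drawn, are ring bonds on the product side, and C1-C8, the triple bond of the alkyne, is the ring bond between the two carbon atoms. The two levels differ in how the energy is computed, not in the structures: the geometries are those of B3LYP-D3(BJ)/def2-SVP; reaction energies are differences between the separate, relaxed molecules of the two sides; the energies are electronic, in the gas phase. The reaction energy of this step is -73.2 kcal/mol at M06-2X/def2-TZVP, -76.7 kcal/mol at ωB97M-V/def2-TZVP: the reaction energy shifts by -3.5 kcal/mol. Over 427 counted steps of this class, shifts run from -4.5 kcal/mol to -3.1 kcal/mol in eight cases of ten, with a median of -3.5 kcal/mol; among those counted, this step lies inside that span. With a further step of this class in hand, the class's rule gives that step's reaction energy at ωB97M-V/def2-TZVP as the one at M06-2X/def2-TZVP less 3.5 kcal/mol, with a margin of 1.0 kcal/mol, that span's farthest reach from its median; the margin tells how well the one level can stand in for the other in this class, not how accurate either is. Worked on this step, -73.2 kcal/mol less 3.5 kcal/mol makes -76.7 kcal/mol: the value at ωB97M-V/def2-TZVP, to the tenth.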